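The two molecules are `C[C:2]#[N+:1][O-:9]` and `C/[CH:8]=[CH:7]\CO`. In the nitrile oxide, C2 carries a methyl group and is triply bonded to N1, which bears a formal positive charge; O9, at the end of the chain, bears the formal negative charge. In the alkene, C8 carries a methyl group and C7 a hydroxymethyl group, and the two groups stand on the same side of the double bond. The product `C[C:2]1=[N:1][O:9][C@@H:8](C)[C@H:7]1CO` is a ring of five atoms in which the methyl carbon of the alkene is attached to oxygen and the hydroxymethyl carbon to the former nitrile carbon. Reading the two sides against each other, C2-C7 forms and O9-C8 forms, while C2-N1 drops to a double bond and C7-C8 drops to a single bond. At the saddle point the reacting atoms form a ring of five atoms.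

How high is the barrier of this step? And what does that word mean, once one saddle point can be quoted in several kinds of energy? A convention comes before any value: energies are given in electronic energy at ωB97M-V/def2-TZVP//B3LYP-D3(BJ)/def2-SVP in the gas phase, unless something else is named, and a barrier is counted from the separated molecules. On that footing the calculation gives a barrier of 13.0 kcal/mol in electronic energy above the separated molecules at ωB97M-V/def2-TZVP//B3LYP-D3(BJ)/def2-SVP in the gas phase.

The bare electronic energy is the starting point of the series. As for the vibrational ground state, going from electronic energy to electronic energy with zero-point energy at B3LYP-D3(BJ)/def2-SVP in the gas phase moves the barrier, counted from the separated molecules, by 0.7 kcal/mol, which counts as about the same. The enthalpy of activation is the enthalpy of the saddle point, thermal terms included, counted from the enthalpy of the reactants. For this cycloaddition the computed value is a barrier of 13.2 kcal/mol in enthalpy above the separated molecules at ωB97M-V/def2-TZVP//B3LYP-D3(BJ)/def2-SVP in the gas phase.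

What happens on the way to free energy? Here going from electronic energy to free energy (harmonic, 1 atm) at B3LYP-D3(BJ)/def2-SVP in the gas phase raises the barrier, counted from the separated molecules, by 12.3 kcal/mol. The resulting figure for the same saddle point is a barrier of 25.3 kcal/mol in free energy (harmonic, 1 atm) above the separated molecules at ωB97M-V/def2-TZVP//B3LYP-D3(BJ)/def2-SVP in the gas phase.

The soft vibrations can be handled in another way. With that treatment the optimised structures yield a barrier of 25.7 kcal/mol in free energy (low modes after Grimme, 1 atm) above the separated molecules at ωB97M-V/def2-TZVP//B3LYP-D3(BJ)/def2-SVP in the gas phase.

The standard state remains. In the harmonic treatment the step has a barrier of 23.4 kcal/mol in free energy (harmonic, 1 M) above the separated molecules at ωB97M-V/def2-TZVP//B3LYP-D3(BJ)/def2-SVP in the gas phase. With both changes in place, the same saddle point is quoted with a barrier of 23.8 kcal/mol in free energy (low modes after Grimme, 1 M) above the separated molecules at ωB97M-V/def2-TZVP//B3LYP-D3(BJ)/def2-SVP in the gas phase.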